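`[NH2:3][CH2:5][C:1]([N:4]1[CH2:2]CC[C@@:7]21c1c(-c3ccccc32)nc(O)c2nccn12)=[O:6]`

A: The part that moves is C1-N4, the bond from the carbonyl carbon to the nitrogen of a five-membered ring, in this molecule: `[NH2:3][CH2:5][C:1]([N:4]1[CH2:2]CC[C@@:7]21c1c(-c3ccccc32)nc(O)c2nccn12)=[O:6]`

B: No bond forms or breaks: this is a rotation around the bond from carbon to nitrogen in a tertiary amide.

A: What sits on each end of that bond? N4 carries C2 and the spiro carbon C7, and C1 carries O6 and C5, with the amino nitrogen N3 on C5. C7 also belongs to another five-membered ring, joined to a benzene ring and to the fused heteroaromatic unit that bears the hydroxyl group. Where do the geometries and energies come from?

B: Behind both geometries and energies stands a neural network potential named OrbMol v2.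

A: The forecaster, given only the drawing and the motion, began from C1-N4 as a partial double bond whose rotation broke the overlap between the nitrogen lone pair and the carbonyl. N4 sat in a five-membered ring and bore the fully substituted C7, and the forecaster judged the arrangement before the turn to be the crowded one, with C5 and its amine pressed against the aromatic faces of that centre and the amide somewhat strained. An amine contact with the aromatic rings might return a little energy, the forecaster thought, though not all of it. After the turn the small O6 faced C7 and the plain methylene C2 faced C5, which relieved the clash and pointed to a lower minimum. As the starting form was already destabilised and the perpendicular geometry eased much of the crowding, the forecaster placed the barrier below that of an ordinary tertiary amide. At the saddle point the forecaster saw resonance lost and the nitrogen pyramidalised, and took C1-N4 to stretch toward a single bond.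

B: Which groups trade places? Before the turn C2 stands on the side of O6, and after the turn C7 does.

A: On what scale do the energies stand?

B: Numbers mean gas-phase electronic energy, counted from the starting minimum, unless said otherwise.

A: The calculation shows a climb of 15.5 kcal/mol in electronic energy to the saddle point, alongside a free energy barrier of 15.1 kcal/mol at 298 K (Grimme's treatment of low modes).

B: The path began from one starting conformer.

A: How did the forecast of the barrier fare?

B: On the barrier in electronic energy the forecaster said 14.0 kcal/mol, which is 1.5 kcal/mol too low.

A: How do the two minima compare?

B: The second minimum sits 1.1 kcal/mol below the first in electronic energy. In free energy at 298 K, the end minus the start is -0.9 kcal/mol. The forecast of -2.5 kcal/mol for the end minus the start in electronic energy turned out 1.4 kcal/mol too low. From there the path has a return barrier of 16.6 kcal/mol in electronic energy.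

A: What does the axis do?

B: C1-N4 passes from 1.37 Å through 1.43 Å at the saddle to 1.36 Å. The guess of 1.45 Å for the axis at the saddle point came out 0.02 Å too long.

A: And the atoms on N4?

B: The total of the bond angles around N4 is 360° before the turn, about 345° at the transition state and 360° after the turn. At the saddle point both groups on N4 lean toward O6, one on each face of the carbonyl plane. The torsion O6-C1-N4-C2 passes from about 5° through 71° at the saddle to about 180°. The dihedral angle O6-C1-N4-C7 passes from about -175° through -65° at the saddle to about -5°.

A: Does anything else move?

B: The group joined through C5-C1 turns as well. The torsion angle N3-C5-C1-O6 runs from about -85° through -148° in the transition state to about 100°. C1-C5 runs from 1.52 Å before the turn to 1.51 Å in the transition structure and to 1.52 Å after the turn.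

A: What does the method stand on?

B: The potential was built to copy ωB97M-V with def2-TZVPD.

A: And the path itself?

B: It runs through one saddle point. Just one of the two paths over the top was followed.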